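How high is the barrier for this step? An answer begins at the drawing: `[C@@H]1(OCc2ccccc2)C[C@@H:4]([N:9]([C:5]([c:7]2cccc[cH:2]2)=[O:3])[CH2:1]1)[CH2:6][NH2:8]`. The moving part is C5-N9, the bond between the carbonyl carbon C5 and the ring nitrogen N9. What happens here is a turn about the bond from carbon to nitrogen of a tertiary amide. Around that bond the atoms divide into an acyl side and a ring side. On the acyl side stand O3, doubly bonded to C5, and the phenyl ring, attached through C7, with C2 as a ring carbon beside C7. On the ring side stands the five-membered ring of N9, where C4 and C1 are the carbons bonded to N9. C4 carries the aminomethyl arm, with C6 as its carbon and H8 as a hydrogen on its nitrogen, while the ring carbon next to C1 carries the benzyloxy group. The origin of both energies and geometries is a neural network potential named OrbMol v2.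

A forecaster saw a note on the starting form, the drawing and the kind of step, and no number. It reasoned that the barrier came mainly from breaking the overlap between the N9 lone pair and the carbonyl, in a ring amide of a well conjugated kind, while the aryl group on C5 competed for that carbonyl and twisted out of plane in the crowded starting form, and no polar medium was present to favour the charge-bearing amide form. It judged that at the start the aminomethyl arm lay near O3, where an amine hydrogen reached the polarised oxygen in a real hydrogen bond, and that the branch stayed clear of the aryl ring. At the end it saw that hydrogen bond lost, with only a weak amine contact to the aromatic face in exchange and the branched C4 facing the aryl ring, and it placed the end above the start. Leaving the start also cost part of the hydrogen bond on the way to the saddle, it reasoned, though the amine might partly recover by interacting with N9, and this added to the barrier. At the saddle it pictured N9 pyramidalised and the axis stretched towards a single bond.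

The calculation then answers the opening question. The zero is the starting form, in gas-phase electronic energy. This step has a barrier of 17.1 kcal/mol. The path was traced from one starting conformer. Counted from the start, the final form is 3.5 kcal/mol higher, which leaves 13.6 kcal/mol for the reverse step. C4 and C1 trade places: C4 is on the side of O3 at the start, C1 at the end. At the start the dihedral angle O3-C5-N9-C1 is about 170°, at the saddle point 68°, at the end about 5°, and the torsion angle O3-C5-N9-C4 is about 5° at the start, -59° at the saddle and about -155° at the end. At the transition state both groups on N9 lean toward O3, one on each face of the carbonyl plane. The bonds at the axis come next. C5-N9 runs from 1.35 Å at the start to 1.43 Å at the saddle point and to 1.36 Å at the end. The sum of the three bond angles at N9 reads about 340° in the transition state, against 359° at the start and 357° at the end. Only one of the two paths over the top was followed. C5-C7 is 1.49 Å in the transition structure, against 1.50 Å at the start and 1.50 Å at the end. Attention then moves to the groups at the ends of the axis. A turn about C5-C7 comes with the motion: the tilt about C5-C7, counted from flat, is about 40° at the start, about 5° at the saddle and about 45° at the end. C6-C4 turns as well on the way. The contact H8···O3 moves from 2.3 Å through 2.1 Å at the saddle point to 3.1 Å. Judged by this distance, the guess that part of the hydrogen bond is lost on the way to the saddle did not hold. OrbMol v2 imitates ωB97M-V/def2-TZVPD. Each forecast number now meets its computed counterpart. The guess for the barrier, 15.0 kcal/mol, came out 2.1 kcal/mol too low. On end minus start the forecaster named 2.5 kcal/mol, which is 1.0 kcal/mol too low. On the axis at the transition state the forecaster said 1.45 Å, which is 0.02 Å too long.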